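Which bonds have to be made and broken in `COC[N:7]([CH:3]=[O:4])[Si:2](C)(C)C>>COC/[N:7]=[CH:3]/[O:4][Si:2](C)(C)C`? The bond Si2-O4 forms, and the bond Si2-N7 breaks. Silicon atom Si2 is the atom that changes partners, from nitrogen atom N7 to oxygen atom O4.

As drawn, from left to right, this step is a 1,3-shift of a silyl group from nitrogen to oxygen.

What are the two molecules at the ends of the step? The reactant, `COC[N:7]([CH:3]=[O:4])[Si:2](C)(C)C`, is a formamide. Its nitrogen atom N7 carries three groups: the formyl carbon C3, the silyl silicon Si2 and a methoxymethyl group. The product, `COC/[N:7]=[CH:3]/[O:4][Si:2](C)(C)C`, is a silyl imidate. In it, N7 is joined to C3 and to the methoxymethyl group, and O4 is joined to C3 and to Si2. Both molecules are neutral as drawn, and neither has a ring.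

What happens between N7, C3 and O4? In the reactant, N7-C3 is drawn as a single bond and C3-O4 as a double bond. In the product, the two are drawn the other way round. The bond N7-C3 rises to a double bond. The bond C3-O4 drops to a single bond. These two changes belong to the same step as the move of the silyl group.

What does each reacting atom bear? Si2 bears three methyl groups at both ends of the step, with N7 as its fourth partner in the reactant and O4 as its fourth partner in the product. C3 bears one hydrogen at both ends, and it is the atom joined to both N7 and O4. O4 bears nothing in the reactant beyond its bond to C3. N7 bears the methylene end of the methoxymethyl group, and the methoxy oxygen sits on that methylene carbon, one atom out from N7.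

Which parts stay as they are? As drawn, the three methyl groups, the hydrogen on C3 and the whole methoxymethyl group pass through the step with their bonds unchanged.

Counted from the minimum at the reactant end of the path, the energies are electronic, at B3LYP-D3(BJ)/def2-SVP in the gas phase; how far a bond has come is measured by the share made of its change in Wiberg bond order from end to end of the path. 24.0 kcal/mol up to the saddle point, +7.9 kcal/mol from end to end of the path. The saddle point has Si2-O4 at 2.02 Å (bond order 0.39) and Si2-N7 at 2.08 Å (bond order 0.42).

50%: so far, on the mean, the two forming and breaking bonds have come at the saddle point; over 90 steps of the class, computed alike, the median is 50%, and the middle eight tenths run from 47% to 55%: this step lies inside that span. Of these steps the half with a reaction energy of +4.7 kcal/mol or under has its saddle points at a median of 49%, the other half at 52%: in this class the bonds have come less far at the saddle points of the less uphill steps; this step is of the more uphill half. The 154 classes computed alike, cut in three by their median reaction energies: in the most downhill third (-108.0 kcal/mol to -35.0 kcal/mol) the classes' saddle points lie at a median of 26%, in the middle third at 39%, in the third at the uphill end (-10.0 kcal/mol to +38.3 kcal/mol) at 51%; this step's class, at +4.7 kcal/mol, is of the last third; for related steps textbooks know this direction, the more downhill the earlier the saddle point, as the Hammond postulate. Eight of ten or more of the steps of this step's class keep within 5 points of its median; allow for as much on a next step of the class; less far the less uphill that next step is.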